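Which bonds change in the step `COC(=O)c1ccccc1-[c:4]1[n:8][n:2][n:7](C)[n:5]1>>COC(=O)c1ccccc1[C:4]#[N+:5][N-:7]C.[N:8]#[N:2]`, what are the molecules on its two sides, and where does this step stand in its class?

The bonds that have to break are C4-N8 and N7-N2. As drawn, from left to right, this step is a loss of dinitrogen from a 2-substituted tetrazole to a nitrile imine.

The reactant holds a five-membered ring of one carbon and four nitrogens. Its atoms run C4, N8, N2, N7, N5 and back to C4. N7 carries a methyl group, and N8, N2 and N5 carry no substituent. C4 carries a benzene ring, and the ring carbon next to the point of attachment bears a methyl ester group, joined through its carbonyl carbon.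

Between atoms that are unbonded in the reactant, the product side has no new bond. Instead, two bonds of the ring appear on the product side as triple bonds. One product is dinitrogen, which consists of N8 and N2 alone, with N2-N8 drawn as a triple bond. The other product is an open chain: the benzene ring with its methyl ester group stands on C4, C4-N5 is drawn as a triple bond, N5 is joined to N7, and N7 bears the methyl group. This chain has a formal positive charge on N5 and a formal negative charge on N7, so the molecule is neutral overall. In it, C4 has two neighbours, the benzene ring carbon and N5, and N7 has two neighbours, N5 and the methyl carbon.

One set of geometries, optimised at B3LYP-D3(BJ)/def2-SVP, serves both levels; electronic energies in the gas phase are used throughout; by reaction energy is meant the difference between the separate, relaxed molecules of the two sides. This step's reaction energy is 16.8 kcal/mol at B3LYP/def2-SVP and 21.5 kcal/mol at B3LYP-D3(BJ)/def2-SVP; that is a shift of +4.7 kcal/mol. Among the 274 steps counted for this class, the shift has its median at +3.6 kcal/mol; +2.9 kcal/mol to +4.3 kcal/mol holds eight of ten; among those counted, this step lies over that span. For a further step of this class, its reaction energy at B3LYP/def2-SVP plus 3.6 kcal/mol stands for the one at B3LYP-D3(BJ)/def2-SVP; the margin is 0.7 kcal/mol, that span's farthest reach from its median; the margin tells how well the one level can stand in for the other in this class, not how accurate either is. Applied to this step, the rule turns 16.8 kcal/mol into 20.4 kcal/mol (plus 3.6 kcal/mol); the value computed at B3LYP-D3(BJ)/def2-SVP is 21.5 kcal/mol, 1.1 kcal/mol away, outside the margin.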